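In `CC(C)(C)C[C:4]#[CH:2].C1CO[BH:5]O1>>CC(C)(C)C[C:4](=[CH2:2])[B:5]1OCCO1`, C4-B5 and C2-H5 have to form and B5-H5 has to break. The drawn C4-C2 triple bond becomes a double bond. Four atoms take part in these changes: C2, C4, B5 and H5. As drawn, from left to right, this step is a hydroboration of an alkyne by a free monomeric borane, boron and hydrogen adding to one side over four centres. Partner A is `[CH:2]#[C:4]CC(C)(C)C`, which bears C2 and C4, and partner B is `[BH:5]1OCCO1`, which bears H5 and B5. C4, the inner carbon of the triple bond, carries a methylene group joined to a tert-butyl group, and C2, the end carbon, carries one hydrogen of its own. Partner B is a five-membered ring. B5 stands in that ring between two oxygen atoms and carries H5. In the product, B5 sits on C4 and the former H5 on C2. How far has each of these bonds moved at the saddle point, which partner gives up electrons, and what does the passage cost?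

The optimised saddle point, with a single imaginary frequency of 667i cm-1, has C4-B5 at 1.74 Å and C2-H5 at 1.65 Å and B5-H5 at 1.28 Å at the transition state. The path begins with B5-H5 measuring 1.20 Å at the reactant end of the path and ends with C4-B5 measuring 1.56 Å at the product end of the path and C2-H5 measuring 1.09 Å. How far has each bond travelled in bond order? The charges are IAO charges and the bond orders are of Wiberg's kind, in the IAO basis, at B3LYP-D3(BJ)/def2-SVP. C4-B5 has covered 54% of the way to its product bond order at the transition state, C2-H5 has covered 21% of the way to its product bond order and B5-H5 has covered 34% of the way to its product bond order. Of the two new bonds, which is further on? At the transition state, C4-B5 is further along than C2-H5, and the bond order of C4-B5 at the transition state, 0.54, is larger than that of C2-H5, 0.20. Where between the two ends of the path does the structure stand? The three forming and breaking bonds have made 36% of their change in bond order on average at the transition state, and the transition state is early. As for its course, the path runs in one stage.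

Which partner gives electrons to the other? Partner A has given up 0.21 e of charge at the transition state, and partner B has taken up 0.21 e of charge at the transition state. Among the frontier orbitals, the gap from the HOMO of partner A to the LUMO of partner B at B3LYP-D3(BJ)/def2-SVP, 8.1 eV, is smaller than the gap from the HOMO of partner B to the LUMO of partner A at B3LYP-D3(BJ)/def2-SVP, 8.7 eV.

How high is the step, then? Unless something else is named, barriers are counted from the separated molecules and given in free energy (low modes after Grimme, 1 M), in the gas phase, at ωB97X-D/def2-TZVP//B3LYP-D3(BJ)/def2-SVP. The calculation gives a barrier of 44.6 kcal/mol at ωB97X-D/def2-TZVP//B3LYP-D3(BJ)/def2-SVP in the gas phase, in free energy (low modes after Grimme, 1 M), above the separated molecules. What does it take, in electronic energy, to bend each partner into shape? The electronic distortion energy of partner A at B3LYP-D3(BJ)/def2-SVP in the gas phase, 7.4 kcal/mol, is smaller than that of partner B, 30.5 kcal/mol. The 7.4 kcal/mol of electronic energy to distort partner A, the 30.5 kcal/mol of electronic energy to distort partner B and the electronic interaction energy of -7.2 kcal/mol between them add up to the barrier of 30.7 kcal/mol in electronic energy above the separated molecules at B3LYP-D3(BJ)/def2-SVP in the gas phase. Where does the step end? It closes with a -32.7 kcal/mol reaction energy at ωB97X-D/def2-TZVP//B3LYP-D3(BJ)/def2-SVP in the gas phase, in free energy (low modes after Grimme, 1 M), between the separate, relaxed molecules of the two sides.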